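`Fc1cccc([C@@H:6]([C:1]#[CH:9])[O:8][CH:7]=[CH2:4])c1`

C4-C9 has to be made and O8-C6 has to be broken in the step `Fc1cccc([C@@H:6]([C:1]#[CH:9])[O:8][CH:7]=[CH2:4])c1>>Fc1cccc([CH:6]=[C:1]=[CH:9][CH2:4][CH:7]=[O:8])c1`. The step drawn here, read from left to right, is a propargyl Claisen-type [3,3]-sigmatropic rearrangement to an allene.

What is the molecule on the left? In `[CH:9]#[C:1][C@@H:6]([O:8][CH:7]=[CH2:4])c1cccc(F)c1` the carbon C6 carries four different substituents: a hydrogen, an aryl ring, the alkyne carbon C1 and the oxygen O8. It is a stereocentre, drawn with a defined configuration. The alkyne runs from C1 to C9, and C9 is its terminal carbon, with one hydrogen. O8 is an ether oxygen, joined to C6 on one side and to C7 on the other. C7 is the inner carbon of a vinyl group, and the methylene end of that group is C4.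

What is the molecule on the right? In `[O:8]=[CH:7][CH2:4][CH:9]=[C:1]=[CH:6]c1cccc(F)c1` the atoms form an open chain. C7 and O8 are now an aldehyde group, and C7 is joined to the methylene carbon C4. C4 is joined to C9, and C9, C1 and C6 make up the allene. C6 still carries its hydrogen and the aryl ring, but O8 is gone from it.

Which other bonds change on the way? C7-O8 rises to a double bond, and C4-C7 drops to a single bond. C6-C1 rises to a double bond, and the triple bond C1-C9 becomes a double bond. So one bond forms, one breaks, and four change their order.

What stands at the reacting atoms? C4 bears two hydrogens, C7 one, C9 one and C6 one, while C1 bears none and O8 none. The aryl ring on C6 is the one substituent other than hydrogen. It is a phenyl ring with a fluorine at the meta position to C6.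

What shape do the reacting atoms take? At the saddle point they form a ring of six atoms, running through C4, C7, O8, C6, C1 and C9.

How far have C4-C9 and O8-C6 come at that saddle point, and where does this step stand among its like?

A bond's progress is the share made of its change in Wiberg bond order from end to end of the path; the energies, electronic, in the gas phase, at B3LYP-D3(BJ)/def2-SVP, count from the minimum at the reactant end of the path. 23.1 kcal/mol is the barrier, -29.0 kcal/mol the reaction energy. The saddle point in numbers: C4-C9 2.42 Å (bond order 0.23) and O8-C6 1.89 Å (bond order 0.44).

The 120 steps of its class, computed alike, have a median of 38% for how far the two forming and breaking bonds have come at the saddle point, and eight of ten lie between 32% and 41%; here it is 38% on the mean: this step lies inside that span. Halved at the median of their reaction energies, -24.9 kcal/mol, these steps show a median of 37% at the saddle points of the more downhill half and of 40% in the other half: in this class the bonds have come less far at the saddle points of the more downhill steps; this step is of the more downhill half. Three classes, computed alike and ordered by their median reaction energies, each with that median and, behind it, the median of how far the bonds have come at its saddle points: 1,461 steps of the kind a 1,3-dipolar cycloaddition of a nitrile oxide to an alkene: -34.6 kcal/mol, 26%; this step's own class, 120 steps: -24.9 kcal/mol, 38%; 509 steps of the kind a Cope rearrangement: -2.0 kcal/mol, 49%. A next step of this step's class has 6 points to allow for around the class's median: eight of ten or more of its steps keep within that; less far the more downhill that next step is. At the more reliable ωB97M-V/def2-TZVP the median reaction energy for the 1,3-dipolar cycloaddition of a nitrile oxide to an alkene would be about -45 kcal/mol in place of -34.6 kcal/mol.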